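`c1cccc(c1)[C@H]1[C@@H](C[CH2:1][N:5]([C:2]([CH3:3])=[O:4])[CH2:6]1)C(N(Cc1cc(C(F)(F)F)cc(c1)C(F)(F)F)C)=O`

An acetyl group sits on N5, the ring nitrogen of a piperidine, with C2 as its carbonyl carbon, C3 as its methyl carbon and O4 as its oxygen: `c1cccc(c1)[C@H]1[C@@H](C[CH2:1][N:5]([C:2]([CH3:3])=[O:4])[CH2:6]1)C(N(Cc1cc(C(F)(F)F)cc(c1)C(F)(F)F)C)=O`. The ring methylene carbons C1 and C6 flank N5 and hold the acetyl group between them. C6 is bonded to the ring carbon bearing the phenyl group, and the neighbour of that carbon in the ring bears a carboxamide whose nitrogen holds a methyl group and a benzyl group with trifluoromethyl groups on its aromatic ring. C1 is bonded to a plain ring methylene, which leads round to the carboxamide-bearing carbon. The phenyl-bearing and carboxamide-bearing ring carbons are stereocentres, each with its configuration fixed in the drawing. Neither substituent is bonded to N5 itself, yet C1 and C6 differ in their ring neighbours, and the ends of the motion are distinct rotamers although the drawing is the same for both.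

The motion is a turn around the carbon-nitrogen bond of a tertiary amide. We follow the acetyl group as it swings against the ring. Geometries and energies come from the neural network potential OrbMol v2.

The drawing leaves several matters open. Which ring carbon stands beside O4 at each end of the motion? How far do the dihedral angles travel, and in which sense? What becomes of C2-N5 and of the geometry at N5 on the way through? Do C2-O4 and C2-C3 take part? What does the passage cost, and do the ends differ in energy?

Before the turn C1 stands on the side of O4, and after the turn C6 does. The dihedral angle O4-C2-N5-C1 is about 5° before the turn, 62° at the saddle point and about -175° after the turn. The torsion O4-C2-N5-C6 runs from about 165° before the turn to -61° in the transition structure and to about -5° after the turn. At the saddle point both groups on N5 lean toward O4, one on each face of the carbonyl plane. C2-N5 goes from 1.37 Å through 1.45 Å at the saddle to 1.37 Å. At the transition state the total of the bond angles around N5 comes to about 330°; it is 357° before the turn and 359° after the turn. C2-O4 runs from 1.22 Å through 1.20 Å at the saddle to 1.22 Å. Before the turn C2-C3 is 1.51 Å, at the transition state 1.50 Å, after the turn 1.51 Å. The potential was fitted to ωB97M-V with def2-TZVPD. The acetyl group completes its passage along this single path. Barriers count from the first minimum, in gas-phase electronic energy, unless noted. The passage carries a 15.1 kcal/mol barrier in electronic energy and a barrier of 15.1 kcal/mol in free energy at 298 K, low modes treated after Grimme. The barrier is that of a single starting conformer. The end lies at 0.4 kcal/mol in electronic energy against the start, which counts as level, and in free energy at 298 K the end lies at 0.3 kcal/mol against the start. Just one of the two ways over the top was followed.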